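A methyl group on a positively charged nitrogen and, next to that nitrogen, a carbon with a formal negative charge mark the reacting atoms of `[H]/N=[C-:1]/[N+:3](=[N:6]/C)[CH3:8]>>[H]/N=[C:1](/[N:3]=[N:6]/C)[CH3:8]`. A class here gathers steps in which the same bonds change; in this step a carbon-carbon bond forms and a carbon-nitrogen bond breaks; its fellow members are steps that start from one molecule, from a public data set, recomputed here. The sorting looks at the changing bonds and at which of them share an atom, at nothing beyond in the molecule; the members hold up to 10 non-hydrogen atoms. The reactant is one open-chain molecule of six non-hydrogen atoms. Its two formal charges sit on neighbouring atoms, the negative charge on C1 and the positive charge on N3, and they cancel, so the molecule is neutral overall. C1 has two neighbours: an imine nitrogen, joined by a double bond and bearing one hydrogen, and N3, joined by a single bond. N3 has three neighbours: C1, the methyl carbon C8, and N6, to which it is double-bonded. N6 bears a second methyl group. C8 is the atom shared by the bond that breaks and the bond that forms: C8-N3 breaks and C8-C1 forms in the same step, and the point of attachment of this methyl group changes from N3 to C1. In the product `[H]/N=[C:1]([CH3:8])/[N:3]=[N:6]/C` neither C1 nor N3 carries a formal charge: C1 bears the imine nitrogen, N3 and the methyl group C8, and N3 has two neighbours, C1 and N6. Both barriers count from the minimum at the reactant end of the path, at B3LYP-D3(BJ)/def2-SVP, with geometries and harmonic frequencies of that level, as an ideal gas at 298.15 K and 1 atm; in this class one molecule passes through the saddle point. A Gibbs free energy of activation adds to the electronic barrier the changes in zero-point energy, thermal enthalpy and, times minus the temperature, entropy. In electronic energy the barrier is 29.7 kcal/mol, in free energy 25.7 kcal/mol: this step's correction comes to -4.0 kcal/mol. -1.2 kcal/mol is the entropy term by itself: translation and nearly all rotation of the single molecule carry through to the saddle point unchanged. 135 steps counted for the class: a median correction of -1.6 kcal/mol, four in five between -3.1 kcal/mol and -0.2 kcal/mol; this step's correction lies under that range. With only the electronic barrier of a further step in hand: take off 1.6 kcal/mol, keep 1.5 kcal/mol as margin; at least four of five counted steps lay inside. The rule's answer for this step is 28.1 kcal/mol, the calculated barrier 25.7 kcal/mol; they part by 2.4 kcal/mol: outside the margin.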